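At the reactant end of the path, before any bond has started to change, two separate molecules are present: `Fc1ccccc1[C:5]#[N+:6][S-:7].C[C:4]#[C:3]CO>>C[c:4]1[c:5](-c2ccccc2F)[n:6][s:7][c:3]1CO`.

The step drawn here, read from left to right, is a 1,3-dipolar cycloaddition of a nitrile sulfide to an alkyne.

What is the molecule on the left? It is a chain of three atoms, C5, N6 and S7, attached to a benzene ring through C5. C5 is triple-bonded to N6, and N6 is singly bonded to S7. N6 carries a formal positive charge and S7 a formal negative charge.

What is the molecule on the right? It is an open chain of four carbons with a triple bond in the middle, between C4 and C3. A methyl group stands on C4. A hydroxymethyl group stands on C3.

Which atoms meet? The two ends of the three-atom chain are C5 and S7, and the two ends of the triple bond are C4 and C3. C5-C4 forms as a new bond, and S7-C3 forms as a new bond. Two bonds form in this one step, and no bond breaks. The drawing also fixes the orientation: the methyl end of the alkyne goes to C5, and the hydroxymethyl end goes to S7.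

What becomes of the triple bonds? C5-N6 is a triple bond on the left and a ring bond on the right. The same goes for C4-C3. The nitrogen-sulfur link stays in place, and no atom leaves.

What stands at the reacting atoms? C5 bears the benzene ring, which has a fluorine on the ring carbon next to the one bonded to C5. C4 bears its methyl group, and C3 bears its hydroxymethyl group. N6 and S7 bear no group at all. None of the three carbons C5, C4 and C3 bears a hydrogen.

What comes out at the far end of the path? The product is a single molecule, an isothiazole, with a five-membered ring of one nitrogen, one sulfur and three carbons. Going round that ring from S7, the atoms run N6, C5, C4, C3 and back to S7. The fluorinated benzene ring stays on C5, the methyl group on C4 and the hydroxymethyl group on C3.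

At B3LYP-D3(BJ)/def2-SVP in the gas phase: electronic energies, counted from the complex of the two partners; a bond's progress is the share made of its change in Wiberg bond order between the path's two ends. This step's barrier is 19.3 kcal/mol and its reaction energy -66.4 kcal/mol. The saddle point in numbers: C5-C4 2.32 Å (bond order 0.23) and S7-C3 2.69 Å (bond order 0.22).

There the two forming bonds have come 19% of their way on the mean; in its class, 205 steps computed alike, the median is 18% and eight of ten lie between 16% and 20%: this step lies at the upper edge of that span, within a point of its end. These steps split at their median reaction energy, -75.4 kcal/mol: the more downhill half has its saddle points at a median of 17%, the other half at 19%: in this class the bonds have come less far at the saddle points of the more downhill steps; this step is of the less downhill half. Three classes, computed alike and ordered by their median reaction energies, each with that median and, behind it, the median of how far the bonds have come at its saddle points: this step's own class, 205 steps: -75.4 kcal/mol, 18%; 251 steps of the kind a [2+2] cycloaddition of two ketenes to a 4-alkylidene beta-lactone (the diketene type): -30.8 kcal/mol, 33%; 90 steps of the kind a retro-Diels-Alder loss of an alkyne from a 7-oxanorbornadiene to a furan: +11.2 kcal/mol, 60%. Within 2 points of the median of this step's class: there lie eight of ten or more of its steps, and so much a next step of the class has to allow for; less far the more downhill that next step is. With the geometries unchanged, a better level, ωB97M-V/def2-TZVP, gives this step a reaction energy of -75.9 kcal/mol. At ωB97M-V/def2-TZVP the median reaction energy for this step's class would be about -83 kcal/mol in place of -75.4 kcal/mol.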